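Which bonds have to be made and broken, and between which labelled atoms, in `CO[C@:2]12[CH:4]=[CH:9][C@H:5]([C:10](=O)[O:7]1)[C:11](C)=[C:1]2OC>>CO[c:2]1[cH:4][cH:9][cH:5][c:11](C)[c:1]1OC.O=[C:10]=[O:7]`?

The step drawn here, read from left to right, is a retro-Diels-Alder loss of carbon dioxide from the bicyclic adduct of a 2-pyrone and an alkyne.

What stands on each side? The left side is one molecule, `CO[C:1]1=[C:11](C)[C@@H:5]2[CH:9]=[CH:4][C@@:2]1(OC)[O:7][C:10]2=O`. Its ring of six carbon atoms runs through C2, C4, C9, C5, C11 and C1, and an ester bridge spans it, joined to C5 through the carbonyl carbon C10 and to C2 through the oxygen O7. The right side is two molecules. One is `COc1cccc(C)c1OC`, a benzene ring made of the same six carbon atoms. The other is carbon dioxide, `O=[C:10]=[O:7]`, made of C10, O7 and the carbonyl oxygen.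

Which bonds are gone, and which are new? C5-C10 breaks, and C2-O7 breaks. No bond forms between atoms that stood apart on the left side. O7-C10 rises to a double bond. C5-C9, C5-C11, C4-C2 and C2-C1, drawn single on the left, and C9-C4 and C11-C1, drawn double there, are bonds of the benzene ring on the right.

What sits at the reacting atoms? C2 bears a methoxy group, and C5 bears a hydrogen atom. Of the two ring atoms beside them, C1 bears a second methoxy group and C11 a methyl group.

Both reaction energies are differences between the separate, relaxed molecules of the two sides, product side less reactant side; the level is B3LYP-D3(BJ)/def2-SVP in the gas phase, for geometries and harmonic frequencies too; throughout this class one molecule becomes two.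

This step's reaction energy: -42.9 kcal/mol in electronic energy, -44.9 kcal/mol with zero-point energy; the correction is -2.0 kcal/mol.

Zero-point energy is what vibrations hold even at absolute zero; two molecules made from one have fewer vibrations together than the one had.

Over all 8,144 computed steps in which one molecule becomes two, whatever their class, none larger than 24 non-hydrogen atoms, around a median of -3.8 kcal/mol, four in five of the corrections lie from -5.0 kcal/mol to -2.4 kcal/mol; a step of an unknown class can go by this: take 3.8 kcal/mol off its electronic reaction energy, give or take 1.4 kcal/mol.

Within the class, over 367 counted steps, the correction has its median at -2.1 kcal/mol; -2.4 kcal/mol to -1.6 kcal/mol holds four of five; this step lies inside that range.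

Knowing the class sharpens the estimate: take 2.1 kcal/mol off the electronic reaction energy of a further step to reach the one with zero-point energy, margin 0.5 kcal/mol, as far as that range reaches from the median; the margins told here describe the correction's spread, not the reaction energy's accuracy.

For this step the coarser estimate is -46.7 kcal/mol, the computed value -44.9 kcal/mol: 1.8 kcal/mol away, outside the coarser rule's margin of 1.4 kcal/mol.

With the class known, -42.9 kcal/mol less 2.1 kcal/mol comes to -45.0 kcal/mol, which leaves 0.1 kcal/mol to the computed -44.9 kcal/mol, inside the class's margin of 0.5 kcal/mol; of the two the class's rule lands nearer.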